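What has to happen to the bonds when this aldehyde comes apart into two molecules, and what barrier does the step have?

Read the bonds by their labels in `C[CH:1]([O:3]N)[CH2:6][CH:7]=O>>C[CH:1]=[CH2:6].N[O:3][CH:7]=O`: C7-O3 has to be made, and C6-C7 and C1-O3 have to be broken. In this step, as in every member of its class, a carbon-oxygen bond forms, a carbon-carbon bond breaks, a carbon-oxygen bond breaks and a carbon-carbon single bond becomes a double bond; the members are steps that start from one molecule, all from two public data sets and recomputed here. In the steps of one class the same bonds change and the same ones share an atom; the members have at most 10 non-hydrogen atoms.

Look at the reactant as an open chain of four carbons. C7 is the aldehyde carbon, bearing its hydrogen and its doubly bonded oxygen. C6 is a methylene group joining C7 to C1. C1 is a secondary carbon: it bears one hydrogen, a methyl group and O3. O3 is the middle atom of an aminooxy group, bonded to C1 on one side and to the amino nitrogen on the other. At the saddle point C1, C6, C7 and O3 are the reacting atoms of a ring of four atoms.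

The products are two molecules. C1-C6 rises to a double bond, and that gives propene, with the methyl group on C1 and C6 as its methylene end. The new C7-O3 bond gives the second molecule, where C7, now parted from carbon, bears O3 as the formyl carbon of an ester of hydroxylamine.

Both barriers count from the minimum at the reactant end of the path, at B3LYP-D3(BJ)/def2-SVP in the gas phase, with geometries and harmonic frequencies of that level; in this class one molecule passes through the saddle point. Zero-point energy is what a molecule's vibrations keep at absolute zero; a barrier takes in its change from starting point to saddle point. This step's barrier is 54.2 kcal/mol in electronic energy and 52.0 kcal/mol with zero-point energy: a correction of -2.2 kcal/mol. 325 steps counted for the class: a median correction of -3.1 kcal/mol, four in five between -4.3 kcal/mol and -2.0 kcal/mol; this step's correction lies inside that range. With 3.1 kcal/mol taken off, the electronic barrier met the barrier with zero-point energy within 1.2 kcal/mol in at least four of five counted steps; the same serves for a further step of the class. Tried on this step: 54.2 kcal/mol with 3.1 kcal/mol taken off comes to 51.1 kcal/mol; the calculation gives 52.0 kcal/mol: 0.9 kcal/mol off, inside the margin.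

How often such an estimate holds was counted on some computed cases of the class; for further cases it may hold less often.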